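In the step `[cH:6]1[cH:1][cH:5][n:7][n:2][cH:10]1.c1ccc(C[CH:9]=[CH2:3])cc1>>c1ccc(C[C@@H:9]2[C@H:10]3[CH:6]=[CH:1][C@H:5]([N:7]=[N:2]3)[CH2:3]2)cc1`, C5 and C10 of the azine ring each stand next to a ring nitrogen, C9 of the alkene carries a benzyl group, and C3 is a terminal methylene carbon.

The step drawn here, read from left to right, is a Diels-Alder reaction of an azine with an alkene or allene.

The left side holds two molecules. The azine is pyridazine, `[cH:6]1[cH:1][cH:5][n:7][n:2][cH:10]1`, a six-membered ring of four carbons and two adjacent nitrogens, N7 and N2, with C5 and C10 opposite each other across it. The alkene is allylbenzene, `[CH2:3]=[CH:9]Cc1ccccc1`. The right side holds one molecule, `[CH:1]1=[CH:6][C@H:10]2[N:2]=[N:7][C@@H:5]1[CH2:3][C@@H:9]2Cc1ccccc1`, a bicyclic compound in which C5 and C10 are the two bridgehead carbons, joined by three bridges of two atoms each: N7 and N2, C6 and C1, C3 and C9. Any two of these bridges close a six-membered ring. Two bonds are new on the product side: C5-C3 joins the methylene carbon to one ring carbon of the azine, and C10-C9 joins the benzyl-bearing carbon to the other. No bond breaks as drawn. The alkene bond C3-C9 drops to a single bond. In the azine ring, C5-N7, N2-C10, C1-C5 and C6-C10 each drop to a single bond. N7-N2 rises to a double bond, and C6-C1 rises to a double bond. On the product side, C5, C9 and C10 are drawn as stereocentres.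

The geometries, the harmonic frequencies and the energies all come from one level, B3LYP-D3(BJ)/def2-SVP in the gas phase; the two reaction energies told here are taken between the separate, relaxed molecules of the two sides, as the product side's energy less the reactant side's; throughout this class two molecules become one. The electronic reaction energy of this step, -10.7 kcal/mol, becomes -6.4 kcal/mol with zero-point energy: the correction amounts to +4.3 kcal/mol. The correction is a change in zero-point energy, the energy that every vibration keeps even at absolute zero: one molecule made from two has more vibrations than the two had together. Class aside, over 22,029 computed steps in which two molecules become one, none larger than 28 non-hydrogen atoms, the corrections centre on a median of +4.5 kcal/mol, with four in five between +3.4 kcal/mol and +5.6 kcal/mol; so a step of no known class is estimated by its electronic reaction energy plus 4.5 kcal/mol, with 1.1 kcal/mol as the margin. That margin comes from the classes counted, most of them cycloadditions, and holds less often outside them. In this one class 586 steps are counted: median correction +4.1 kcal/mol, four fifths of them between +3.6 kcal/mol and +4.6 kcal/mol; this step lies inside that range. With the class known, add 4.1 kcal/mol to a further step's electronic reaction energy to get the one with zero-point energy, with a margin of 0.5 kcal/mol, that range's farthest reach from its median; neither margin says how accurate a reaction energy is at this level: each measures the spread of the correction. Worked on this step, the rule by the count of molecules gives -6.2 kcal/mol; computed: -6.4 kcal/mol; 0.2 kcal/mol apart, inside the count's margin of 1.1 kcal/mol. The class's rule yields -10.7 kcal/mol plus 4.1 kcal/mol, that is -6.6 kcal/mol, and leaves 0.2 kcal/mol to the computed -6.4 kcal/mol: inside the class's margin of 0.5 kcal/mol; on this step neither rule is the closer.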